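`COCN=[C:7]=[N:8]COC.C[C:5](=[O:1])[OH:3]`

C7 stands between two nitrogens and is double-bonded to both; one of them is N8, and each nitrogen carries a methoxymethyl group. In the acid, C5 bears a methyl group, the carbonyl oxygen O1 and the hydroxyl oxygen O3, and O3 carries H3. The reaction as drawn is `COCN=[C:7]=[N:8]COC.C[C:5](=[O:1])[OH:3]>>COC/N=[C:7](/[NH:8]COC)[O:1][C:5](C)=[O:3]`. As drawn, from left to right, this step is an addition of a carboxylic acid to a carbodiimide over a ring of six, giving the O-acylisourea. Two bonds form, N8-H3 and C7-O1, and one bond breaks, O3-H3. In the drawn structures, N8-C7 drops to a single bond, O1-C5 drops to a single bond and C5-O3 rises to a double bond.

The forecaster reasoned that O1 would act as the nucleophile at C7. It reasoned that H3 would leave O3 for N8 in the same passage. The link through C5 should tie both changes into one cyclic arrangement. The proton should become easy to transfer once N8 had gained basicity from the incipient bond at C7. The forecaster expected C7-O1 to begin forming first and O3-H3 to finish breaking after it. The cyclic arrangement and the reorganization of the cumulated system should decide the height of the barrier. The transition state should sit roughly midway. The path should show a single stage with no intermediate shelf.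

The path itself comes next. What follows is electronic energy at B3LYP-D3(BJ)/def2-SVP in the gas phase wherever nothing else is named, with each barrier counted from the complex of the two partners. By bond order is meant the Wiberg bond order in the IAO basis. The atoms to read are H3, N8, O1 and C7. 25% into the stretch of the path in which the bonds change, the electronic energy at B3LYP-D3(BJ)/def2-SVP in the gas phase stands at 10.5 kcal/mol above the complex of the two partners; N8-H3 is 1.52 Å long (bond order 0.23), C7-O1 is 2.23 Å long (0.09), O3-H3 is 1.03 Å long (0.63).

Where does the transition state lie? The transition state comes at 41% of the stretch of the path in which the bonds change. The blind forecast that the transition state would be central holds: the three forming and breaking bonds have made 48% of their change in bond order at the transition state, on average: by that measure (under 40% early, over 60% late) it is central; where it lies on the way, in per cent of the stretch, is another measure.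

How high is the saddle? The calculation gives a 17.6 kcal/mol barrier in electronic energy above the complex of the two partners at ωB97M-V/def2-TZVP//B3LYP-D3(BJ)/def2-SVP in the gas phase. The path's own profile has a 16.2 kcal/mol barrier in electronic energy above the complex of the two partners at B3LYP-D3(BJ)/def2-SVP in the gas phase. The blind forecast of 19.0 kcal/mol for the barrier in electronic energy above the complex of the two partners at B3LYP-D3(BJ)/def2-SVP in the gas phase was 2.8 kcal/mol too high.

Do the bonds change together or one after the other? Along the path O3-H3 and N8-H3 change together. O3-H3 is half changed at 39% of the stretch of the path in which the bonds change, and C7-O1 is half changed at 57% of that stretch. For the sequence of O3-H3 and C7-O1, the blind forecast that C7-O1 would change before O3-H3 along the path does not hold: along the path C7-O1 lags behind O3-H3. Now the shape of the path. The forecast that the path would run in one stage holds: along the path the bonds change in one stage.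

The bond to look at next is C7-O1. 96% into the stretch of the path in which the bonds change, the electronic energy at B3LYP-D3(BJ)/def2-SVP in the gas phase stands at 0.5 kcal/mol above the complex of the two partners; N8-H3 is 1.02 Å long (bond order 0.80), C7-O1 is 1.46 Å long (0.86), O3-H3 is 1.71 Å long (0.08). At 96% of that stretch the path is not yet at its end: the energy there lies 6.5 kcal/mol above the minimum at the product end of the path. The calculation gives a reaction energy of -6.0 kcal/mol in electronic energy between the minima at the two ends of the path at B3LYP-D3(BJ)/def2-SVP in the gas phase.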